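Question: which bonds have to be made and changed in the step `[CH:8]#[N+:5][O-:2].COC(=O)[C:9]1=[CH:6]CCC1=O>>COC(=O)[C@@:9]12C(=O)CC[C@@H:6]1[O:2][N:5]=[CH:8]2`, and what does the calculation give for its barrier?

The step drawn here, read from left to right, is a 1,3-dipolar cycloaddition of a nitrile oxide to an alkene.

C8-C9 and O2-C6 are the two bonds to be made, and each joins one reactant to the other. C8-N5 changes from a triple bond to a double bond, and C9-C6 drops to a single bond.

The nitrile oxide `[CH:8]#[N+:5][O-:2]` is a chain of three heavy atoms. C8 carries one hydrogen, N5 bears a formal positive charge, and O2, singly bonded to N5, bears a formal negative charge. The alkene `COC(=O)[C:9]1=[CH:6]CCC1=O` is a five-membered ring ketone with its double bond in the ring. C9 carries the methyl ester group and is bonded to the ring carbonyl carbon, while C6 carries one hydrogen and is bonded to a ring methylene carbon.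

The product `COC(=O)[C@:9]12[CH:8]=[N:5][O:2][C@H:6]1CCC2=O` carries no formal charges. Its new five-membered ring of O2, N5, C8, C9 and C6 shares C9-C6 with the carbocycle, and C9 and C6 are its two stereocentres.

Every barrier here is an electronic energy at B3LYP-D3(BJ)/def2-SVP; as its zero a barrier has the separated molecules; no structure was relaxed in a solvent model: each such model acts on the gas-phase geometries as they are.

In the gas phase this step's barrier is 7.4 kcal/mol; in a conductor-like polarizable continuum model of acetonitrile it is 10.4 kcal/mol, a shift of +3.0 kcal/mol with the change of medium.

Among the steps counted for the class, 1,540 in all, the shift of the barrier has +1.6 kcal/mol as its median and +0.8 kcal/mol to +3.0 kcal/mol as the span of eight in ten; this step is one of the counted; it lies at the upper edge of that span.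

When a further step of the class is taken up, its barrier in the gas phase plus 1.6 kcal/mol stands for the one in the conductor-like model of acetonitrile; the margin that goes with the estimate is 1.4 kcal/mol, the farthest that the span runs from its median; the margin is on the shift alone, not on how true the continuum model is; more than half of the median shift is margin here (1.4 kcal/mol of 1.6 kcal/mol): the direction carries to a further step, the size much less so.

This step's barrier by the rule is 7.4 kcal/mol plus 1.6 kcal/mol, which is 9.0 kcal/mol; computed in the conductor-like model of acetonitrile, the barrier is 10.4 kcal/mol, and that leaves 1.4 kcal/mol, inside the margin; without the 1.6 kcal/mol of the rule the gap is 3.0 kcal/mol.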